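Which groups sit on the reacting atoms, as drawn? Take the 4-bromophenyl member: `C/[C:1](c1ccc(Br)cc1)=[S+:6]\[O-:5].C[C:4]#[C:2]Br>>C[C@@:1]1(c2ccc(Br)cc2)[S:6][O:5][C:4](C)=[C:2]1Br`. C1 carries a methyl group and the aryl ring and is double-bonded to S6, and S6 carries O5. In the alkyne, C2 carries the bromine and C4 carries a methyl group. Two bonds form, C1-C2 and O5-C4, and a five-membered ring closes that holds C1, S6, O5, C4 and C2.

The other member starts from `C/[C:1](=[S+:6]\[O-:5])c1c(F)c(F)c(F)c(F)c1F`. It has a pentafluorophenyl group on C1 in place of the 4-bromophenyl group, and the alkyne `CC#CBr` is common to both. The varied group sits directly on C1, an atom that gains a bond. What could a change at that position do to the barrier?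

The forecaster reasoned that the five fluorines would withdraw strongly and lower the frontier orbitals of the dipole. It argued that the ortho fluorines would twist the ring out of the plane of the dipole. A twisted ring should start from a less stabilised ground state and should have less conjugation to sacrifice at C1. The forecaster expected some cost from ortho fluorines near the incoming bromine on C2. It concluded that the loss of conjugation and the electronic activation would outweigh that cost. It also concluded that the pentafluorophenyl member would have the lower barrier, and it guessed a size for the gap.

Energies are given in electronic energy at ωB97M-V/def2-TZVP//B3LYP-D3(BJ)/def2-SVP in the gas phase, unless something else is named, and a barrier is counted from the separated molecules. As to the sign of the effect, the blind forecast that the pentafluorophenyl member would have the lower barrier does not hold: the barrier in electronic energy above the separated molecules at ωB97M-V/def2-TZVP//B3LYP-D3(BJ)/def2-SVP in the gas phase for the 4-bromophenyl member, 19.9 kcal/mol, is lower than that for the pentafluorophenyl member, 21.8 kcal/mol. The blind forecast of 2.0 kcal/mol for the gap by which the pentafluorophenyl member would lie below the other, both barriers taken in electronic energy above the separated molecules at ωB97M-V/def2-TZVP//B3LYP-D3(BJ)/def2-SVP in the gas phase, came out 3.9 kcal/mol too large. How large, then, is the effect of the one change? The barrier in electronic energy above the separated molecules at ωB97M-V/def2-TZVP//B3LYP-D3(BJ)/def2-SVP in the gas phase of the 4-bromophenyl member lies 1.9 kcal/mol below that of the pentafluorophenyl member.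

A barrier alone leaves the transition state unseen. What has to be known there? How far has C1-C2, the bond at the changed atom, come in each member? How far has O5-C4 come? What charges sit on the four atoms that these bonds join? The charges are IAO charges and the bond orders are of Wiberg's kind, in the IAO basis, at B3LYP-D3(BJ)/def2-SVP. The two members are about the same in the share of its change in bond order that C1-C2 has made, the share of its change in bond order that O5-C4 has made, the charge on C1, the charge on O5, the charge on C2 and the charge on C4, all at the transition state.

Where on the path does each saddle point stand? The transition state is early in both members.

And where does the step end? The reaction energy in electronic energy between the separate, relaxed molecules of the two sides at ωB97M-V/def2-TZVP//B3LYP-D3(BJ)/def2-SVP in the gas phase for the pentafluorophenyl member, -53.6 kcal/mol, and that for the 4-bromophenyl member, -54.3 kcal/mol, are about the same.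

A sceptic still has to ask how far the effect hangs on the method. What do the two barriers look like by the method that produced the geometries? The barrier in electronic energy above the separated molecules at B3LYP-D3(BJ)/def2-SVP in the gas phase for the 4-bromophenyl member, 10.5 kcal/mol, is lower than that for the pentafluorophenyl member, 11.8 kcal/mol.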